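`O=C[CH:6]1[CH2:8][CH2:9][CH2:4]1`

An aldehyde group sits on C6 of a cyclobutane ring, and C8, C9 and C4 are plain methylene carbons: `O=C[CH:6]1[CH2:8][CH2:9][CH2:4]1>>[CH2:9]=[CH2:8].O=C[CH:6]=[CH2:4]`. A class here gathers steps in which the same bonds change; in this step two carbon-carbon bonds break and two carbon-carbon single bonds become double bonds; its fellow members are steps that start from one molecule, from two public data sets, recomputed here. The sorting looks at the changing bonds and at which of them share an atom, at nothing beyond in the molecule; the members hold up to 10 non-hydrogen atoms. Going round the ring, C6 is bonded to C8 and C4, and C9 is bonded to C8 and C4 too. C6 carries one hydrogen besides the aldehyde carbon, and the carbonyl oxygen sits two bonds from C6, outside the ring. C6-C8 breaks, with the substituted carbon at one end, and C9-C4 breaks, between two methylene carbons; these are opposite edges of the ring and share no atom. That cuts the ring into two fragments of two carbons each: C8 with C9, and C6 with C4. C8-C9 rises to a double bond, which gives ethene, with two hydrogens on each carbon and no substituent. C6-C4 rises to a double bond, which gives propenal: C6 now bears the aldehyde group and one hydrogen, C4 is a terminal methylene, and the new double bond stands directly beside the carbonyl group. The geometries come from B3LYP-D3(BJ)/def2-SVP; the barriers, electronic energies in the gas phase, count from the minimum at the reactant end of the path. This step's barrier reads 73.3 kcal/mol at M06-2X/def2-TZVP and 76.9 kcal/mol at ωB97M-V/def2-TZVP, a move by +3.6 kcal/mol. Over 67 steps of the class, computed alike, that change has a median of +2.1 kcal/mol; its middle eight tenths run from -0.6 kcal/mol to +3.0 kcal/mol: this step lies over the upper end of that span. The class's median move, +2.1 kcal/mol, is smaller than the allowance, so it is the allowance that counts; take the barrier at M06-2X/def2-TZVP of a next step computed alike and add the median of its class; the barrier at ωB97M-V/def2-TZVP should lie within 2.7 kcal/mol of that: eight of ten or more of the counted steps lay inside. Taken as it is, this step's barrier at M06-2X/def2-TZVP misses the one at ωB97M-V/def2-TZVP by 3.6 kcal/mol; adding the median gives 75.4 kcal/mol and leaves 1.5 kcal/mol: within the allowance; the allowance is the greater distance from the median to an end of the span, so a step past the end nearer the median may still lie within it. This step is itself among the 67 steps counted.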